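Question: follow the ring closure of `[H]/N=C(/N)[N+:4](=[CH2:7])[O-:1]` to `[H]/N=C(/N)N1CO1` along its computed path, and say where the transition state lies, how high it stands and how the bonds change.

The reacting atoms are O1, N4 and C7, and they make up a ring of three atoms at the transition state. With its labels the reaction is `[H]/N=C(/N)[N+:4]([O-:1])=[CH2:7]>>[H]/N=C(/N)[N:4]1[O:1][CH2:7]1`. In the reactant N4 carries a formal positive charge and is bonded to three neighbours: the negatively charged O1, the methylene carbon C7 through a double bond, and the carbon of the amidine group. That amidine carbon also bears an amino group and an imine nitrogen, and this part of the molecule is drawn the same on both sides of the arrow. In the reactant O1 and C7 are both attached to N4 and have no bond to each other. In the product they are joined, the formal charges are gone, and N4, O1 and C7 form a small saturated ring.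

Reading the drawings, one bond forms and none breaks. C7-O1 is the new bond. C7-N4 drops to a single bond. The bond between N4 and O1 is drawn single on both sides.

Three things are open. How long is C7-O1 at the top of the path, and what bond order does it have there? Where in the stretch of bond changes does the top lie? Does the change run in one go or in separate parts?

Two conventions come before any number. For the bonds, bond orders are Wiberg bond orders in the IAO basis. For the energies, what follows is electronic energy at B3LYP-D3(BJ)/def2-SVP in the gas phase wherever nothing else is named, with each barrier counted from the minimum at the reactant end of the path.

The place to look at is the gap between O1 and C7 at the top of the path. The computed path shows that 15% into the stretch of the path in which the bonds change, the electronic energy at B3LYP-D3(BJ)/def2-SVP in the gas phase stands at 51.1 kcal/mol above the minimum at the reactant end of the path; C7-O1 is 1.94 Å long (bond order 0.54). As for the location of the saddle point, the transition state comes at 15% of the stretch of the path in which the bonds change, and judged by how far the bond changes have come, the transition state is early.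

The height of this point is the barrier of the step. The optimised structures yield a barrier of 51.1 kcal/mol in electronic energy above the minimum at the reactant end of the path at B3LYP-D3(BJ)/def2-SVP in the gas phase. A single-point energy on the same geometries leads to a barrier of 47.9 kcal/mol in electronic energy above the minimum at the reactant end of the path at ωB97M-V/def2-TZVP//B3LYP-D3(BJ)/def2-SVP in the gas phase.

How is the change spread over the path? Along the path the bonds change in one stage. For the new bond itself, C7-O1 reaches half of its change at 28% of the stretch of the path in which the bonds change.

What remains is the product end, where the thing to look at is again the distance between O1 and C7 in the closed ring, and the energy that goes with it. In the calculation, 98% into the stretch of the path in which the bonds change, the electronic energy at B3LYP-D3(BJ)/def2-SVP in the gas phase stands at 15.8 kcal/mol above the minimum at the reactant end of the path; C7-O1 is 1.47 Å long (bond order 0.93).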